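Start with what stays the same in both reactions, and take the isobutyl member as drawn: `CC[S+:3]([CH2:7][CH3:6])[CH-:1]CC(C)C>>[CH2:6]=[CH2:7].CC[S:3][CH2:1]CC(C)C`. Can you see the three bond changes? S3 is drawn with a plus sign and C1 with a minus sign, and S3 carries two ethyl groups. In one of these ethyl groups, H6 sits on C6. H6 moves across to C1: H6-C1 forms, H6-C6 breaks and C7-S3 breaks. C6 and C7 leave as ethene, `C=C`. All of that is common to both reactions.

What changes? Only the group on C1. The second member starts from `CC[S+:3]([CH-:1]c1c(F)c(F)c(F)c(F)c1F)[CH2:7][CH3:6]`, with a pentafluorophenyl group where the isobutyl group stood. The group sits directly on a reacting atom, the very atom that receives H6.

Two questions are open for you now. What does this group do to the barrier, and what does it do to the bonds at the transition state?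

For the energies, here the level is ωB97M-V/def2-TZVP//B3LYP-D3(BJ)/def2-SVP in the gas phase, energies are told in electronic energy and a barrier is measured from the reactant at its lowest located minimum, save where something else is named. In the calculation, going from the isobutyl member to the pentafluorophenyl member raises the barrier in electronic energy above the reactant at its lowest located minimum at ωB97M-V/def2-TZVP//B3LYP-D3(BJ)/def2-SVP in the gas phase by 2.8 kcal/mol, from 20.3 kcal/mol to 23.1 kcal/mol.

Turn now to each transition state, and note that by bond order is meant the Wiberg bond order in the IAO basis, at B3LYP-D3(BJ)/def2-SVP. The group stands on C1. Start there, with the bond that forms. H6-C1 stands at 28% of its change in bond order at the transition state of the isobutyl member, and H6-C1 stands at 33% of its change in bond order at the transition state of the pentafluorophenyl member.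

What about the bond that H6 leaves? The share of its change in bond order that H6-C6 has made at the transition state of the pentafluorophenyl member, 35%, is larger than that at the transition state of the isobutyl member, 28%.

How do the two bonds to H6 compare within each member? At the transition state of the isobutyl member, H6-C6 and H6-C1 are about equally far along, and H6-C6 and H6-C1 are about equally far along at the transition state of the pentafluorophenyl member.

And C7-S3? At the transition state of the isobutyl member, H6-C1 is less advanced than C7-S3, and C7-S3 is further along than H6-C1 at the transition state of the pentafluorophenyl member. Set against the bond that H6 leaves, C7-S3 is further along than H6-C6 at the transition state of the isobutyl member, and at the transition state of the pentafluorophenyl member, H6-C6 is less advanced than C7-S3.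

Now put the pair side by side: the two members are about the same in the mean share of their change in bond order that the three forming and breaking bonds have made and the share of its change in bond order that C7-S3 has made, all at the transition state. How evenly do the bonds change? The synchronicity at the transition state of the pentafluorophenyl member, 0.85, is larger than that at the transition state of the isobutyl member, 0.79.

Where does the step end? Each member gives ethene and a neutral sulfide, for the isobutyl member `CCSCCC(C)C`, and the reaction energy in electronic energy between the separate, relaxed molecules of the two sides at ωB97M-V/def2-TZVP//B3LYP-D3(BJ)/def2-SVP in the gas phase for the pentafluorophenyl member, -18.3 kcal/mol, is higher than that for the isobutyl member, -25.9 kcal/mol.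

Finally, look at the barriers once again, where the barrier in electronic energy above the reactant at its lowest located minimum at B3LYP-D3(BJ)/def2-SVP in the gas phase for the pentafluorophenyl member, 13.8 kcal/mol, is higher than that for the isobutyl member, 10.9 kcal/mol.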